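On the board we have `C[C:1](=O)[CH:3](C)/[CH:8]=[CH:9]\C>>C[C:1](=O)[CH:8]1[CH:9](C)[CH:3]1C`. The forecaster thought this was a concerted shift of the acyl carbon C1 from C3 to C8, with C3 closing onto C9.

Let us read the drawing with care before going on. C1 is the carbonyl carbon of an acetyl group, C3 bears a methyl group, and the double bond C8-C9 is joined to C3 through C8, with a second methyl group on C9. Two bonds form, C8-C1 and C9-C3. The bond C3-C1 breaks, and C8-C9 drops to a single bond. The product has a three-membered ring of C3, C8 and C9, and the acetyl group now stands on C8.

The forecaster reasoned that this step should be difficult. It argued that the breaking bond was a plain carbon-carbon sigma bond and that an acyl carbon should bridge only weakly. It also reasoned that the product would carry the whole cost of a three-membered ring. The forecaster expected some help from the methyl group on C3 and the carbonyl on C1, since both should ease the partial radical character at those carbons. Even so the forecaster expected a barrier in the range of thermal rearrangements of carbon-carbon sigma bonds without charge help. The forecaster reasoned that the ring should leave the product above the open ketone. The forecaster concluded that an uphill step should have a late transition state. The forecaster pictured C3-C1 as already stretched there and C9-C3 as already taking shape.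

Now we turn to the calculation and begin with the energy. What follows is electronic energy at ωB97M-V/def2-TZVP on geometries from B3LYP-D3(BJ)/def2-SVP in the gas phase wherever nothing else is named, with each barrier counted from the minimum at the reactant end of the path. How high is the climb from the open ketone? With the saddle point and the minima on both sides kept as optimised at B3LYP-D3(BJ)/def2-SVP, the barrier in electronic energy above the minimum at the reactant end of the path in the gas phase comes to 78.9 kcal/mol at B3LYP-D3(BJ)/def2-SVP, 78.1 kcal/mol at M06-2X/def2-TZVP and 79.8 kcal/mol at ωB97M-V/def2-TZVP. The blind forecast of 55.0 kcal/mol for the barrier in electronic energy above the minimum at the reactant end of the path at ωB97M-V/def2-TZVP//B3LYP-D3(BJ)/def2-SVP in the gas phase lies 24.8 kcal/mol under the calculated value. For the balance between the two structures on the board, we note a reaction energy of 1.8 kcal/mol in electronic energy between the minima at the two ends of the path at ωB97M-V/def2-TZVP//B3LYP-D3(BJ)/def2-SVP in the gas phase.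

Let us leave the energies and look at the saddle point itself. The reacting atoms form a ring of four atoms there. The optimised structure has a single imaginary frequency of 600i cm-1. We begin with the bond that has to break, and we write down C3-C1 at 1.54 Å at the reactant end of the path and C3-C1 at 1.70 Å at the transition state. The forecast of 2.30 Å for C3-C1 is 0.60 Å longer than the calculated value. Next we look at the closure of the three-membered ring, where the path has C9-C3 at 2.32 Å and C9-C3 at 1.49 Å at the product end of the path. For this new bond, the blind forecast of 2.05 Å for C9-C3 at the transition state is 0.27 Å shorter than the calculated value. The remaining new bond, at the acyl carbon, comes with C8-C1 at 1.52 Å and C8-C1 at 1.49 Å at the product end of the path.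

What moves in the imaginary mode? C3-C1 makes up 67% of the stretching of the three forming and breaking bonds in the imaginary mode. Beside that stretching, C9-C3 makes up 26% of the stretching of the three forming and breaking bonds in the imaginary mode, and C8-C1 makes up 7% of the stretching of the three forming and breaking bonds in the imaginary mode.

Lengths are one measure, and we want a second one on the board. Bond orders are Wiberg bond orders in the IAO basis and charges are IAO charges, at B3LYP-D3(BJ)/def2-SVP. The saddle point has a C8-C1 bond order of 0.88 at the transition state and a C9-C3 bond order of 0.37. It also has a C3-C1 bond order of 0.65 and a C8-C9 bond order of 1.34. We can add two carbons to the picture. C1 carries 0.39 e on C1 at the reactant end of the path and 0.32 e on C1 at the transition state. C9 carries -0.12 e on C9 at the reactant end of the path and 0.01 e on C9 at the transition state.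

How far has each bond come, then? C8-C1 has covered 85% of the way to its product bond order. C9-C3 has covered 37% of the way to its product bond order, and C3-C1 has covered 32% of the way to its product bond order. Along the path C8-C1 changes before C9-C3, and the path runs in one stage. The three forming and breaking bonds have made 52% of their change in bond order on average at the transition state. On the character of the saddle point, the blind forecast that the transition state would be late does not hold: this is a central transition state.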